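The first member, drawn with its labels, is `C[C:1]([N+](=O)[O-])=[CH2:6].Clc1ccc([C:2](=[O:8])[O:7][OH:4])cc1>>C[C@:1]1([N+](=O)[O-])[CH2:6][O:4]1.Clc1ccc([C:2]([OH:8])=[O:7])cc1`. In the alkene `[CH2:6]=[C:1](C)[N+](=O)[O-]`, C1 bears a nitro group and a methyl group, and C6 is a methylene end. In the peroxy acid `[O:8]=[C:2]([O:7][OH:4])c1ccc(Cl)cc1`, O4 bears H4 and is joined to O7. O7 is joined to C2, which also bears the carbonyl oxygen O8 and the ring. The second member keeps the alkene and has the peroxy acid `[O:8]=[C:2]([O:7][OH:4])c1cccc([N+](=O)[O-])c1`. In both, C6-O4, C1-O4 and H4-O8 form, while O4-H4 and O4-O7 break.

The one change is the group on C2: 4-chlorophenyl in one member, 3-nitrophenyl in the other. As drawn, C2 neither gains nor loses a bond, and it stands next to O7 and O8, two atoms that do.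

From the structures one would expect the alkene to add nothing to the difference between the members. The forecaster reasoned that the departing carboxylate fragment would take up negative charge as O4-O7 broke. It argued that a group pulling electron density from the ring should stabilise that charge and lower the barrier. It judged the meta nitro group a stronger pull than the para chlorine, so the 3-nitrophenyl member should have the lower barrier. It thought the path through C2 and two oxygens would weaken the effect and keep the gap small.

Here the level is ωB97M-V/def2-TZVP//B3LYP-D3(BJ)/def2-SVP in the gas phase, energies are told in electronic energy and a barrier is measured from the separated molecules, save where something else is named. On the direction of the effect, the blind forecast that the 3-nitrophenyl member would have the lower barrier holds: the barrier in electronic energy above the separated molecules at ωB97M-V/def2-TZVP//B3LYP-D3(BJ)/def2-SVP in the gas phase for the 3-nitrophenyl member, 26.4 kcal/mol, is lower than that for the 4-chlorophenyl member, 27.7 kcal/mol. The blind forecast of 1.5 kcal/mol for the gap by which the 3-nitrophenyl member would lie below the other, both barriers taken in electronic energy above the separated molecules at ωB97M-V/def2-TZVP//B3LYP-D3(BJ)/def2-SVP in the gas phase, came out 0.2 kcal/mol too large, which counts as a hit.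

What does the change do to the barrier from one member to the other? In the calculation, the barrier in electronic energy above the separated molecules at ωB97M-V/def2-TZVP//B3LYP-D3(BJ)/def2-SVP in the gas phase of the 3-nitrophenyl member lies 1.3 kcal/mol below that of the 4-chlorophenyl member.

How do the two saddle points look? The bond orders are of Wiberg's kind, in the IAO basis, at B3LYP-D3(BJ)/def2-SVP. Along the path, the transition state is early in both members.

The bond to ask about next is H4-O8, at the carbonyl oxygen. The share of its change in bond order that H4-O8 has made at the transition state of the 3-nitrophenyl member, 24%, is larger than that at the transition state of the 4-chlorophenyl member, 17%. The optimised structures put this bond beside O4-H4: H4-O8 at the transition state of the 4-chlorophenyl member, 1.55 Å, is longer than O4-H4, 1.03 Å, and H4-O8 at the transition state of the 3-nitrophenyl member, 1.57 Å, is longer than O4-H4, 1.02 Å. For the first of these members, at the transition state of the 4-chlorophenyl member, H4-O8 and O4-H4 are about equally far along.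

Then comes O4-O7, at the other oxygen joined to C2. At the transition state of the 4-chlorophenyl member, O4-O7 is further along than H4-O8, and at the transition state of the 3-nitrophenyl member, H4-O8 is less advanced than O4-O7. Set against the new bond at the methylene end, at the transition state of the 4-chlorophenyl member, O4-O7 and C6-O4 are about equally far along, and at the transition state of the 3-nitrophenyl member, O4-O7 and C6-O4 are about equally far along.

That new bond, at C6, is the one on the alkene where the members part. C6-O4 at the transition state of the 4-chlorophenyl member, 1.89 Å, is shorter than that bond at the transition state of the 3-nitrophenyl member, 1.93 Å. At C1 the picture in each member is this: C1-O4 at the transition state of the 4-chlorophenyl member, 2.15 Å, is longer than C6-O4, 1.89 Å, and C1-O4 at the transition state of the 3-nitrophenyl member, 2.13 Å, is longer than C6-O4, 1.93 Å. The two members are about the same in the C1-O4 distance, the H4-O8 distance, the O4-H4 distance, the O4-O7 distance, the share of its change in bond order that C6-O4 has made, the share of its change in bond order that C1-O4 has made, the share of its change in bond order that O4-H4 has made and the share of its change in bond order that O4-O7 has made, all at the transition state.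

Where does the step end? For the two sides, the reaction energy in electronic energy between the separate, relaxed molecules of the two sides at ωB97M-V/def2-TZVP//B3LYP-D3(BJ)/def2-SVP in the gas phase for the 4-chlorophenyl member, -50.4 kcal/mol, and that for the 3-nitrophenyl member, -51.1 kcal/mol, are about the same.

One look remains, at the level used for the geometries. There, the barrier in electronic energy above the separated molecules at B3LYP-D3(BJ)/def2-SVP in the gas phase for the 4-chlorophenyl member, 16.1 kcal/mol, and that for the 3-nitrophenyl member, 15.1 kcal/mol, are about the same.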